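The starting structure `C[C:5](C)=[N:7]/[C:4](N)=[CH:8]/C` is a chain of four reacting atoms, C5, N7, C4 and C8. C5 carries two methyl groups and is doubly bonded to N7. N7 is singly bonded to C4, which bears an amino group. C4 is doubly bonded to C8, and C8 carries one methyl group and one hydrogen. The two double bonds are thus joined through the single bond between N7 and C4, and the two ends of the chain are C5 and C8.

Two ring closures can be drawn from this chain. On path 2, written `C[C:5](C)=[N:7]/[C:4](N)=[CH:8]/C>>C[C:5]1(C)[N:7]2[C:4]1(N)[CH:8]2C`, two new bonds form. C4-C5 closes a three-membered ring of C4, C5 and N7. C8-N7 closes another three-membered ring of C4, C8 and N7. Both rings share the bond between N7 and C4, and the product `C[CH:8]1[N:7]2[C:5](C)(C)[C:4]12N` is bicyclic. C4-C8 drops to a single bond, and C5-N7 drops to a single bond. On path 1, written `C[C:5](C)=[N:7]/[C:4](N)=[CH:8]/C>>C[C:5]1(C)[N:7]=[C:4](N)[CH:8]1C`, one new bond forms. C5-C8 joins the two ends of the chain, and the product `C[CH:8]1[C:4](N)=[N:7][C:5]1(C)C` holds a single four-membered ring. C4-C8 drops to a single bond, C5-N7 drops to a single bond, and C4-N7 rises to a double bond. In both paths the reacting atoms form a ring of four atoms at the transition state.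

Several things are open. How far apart are the atoms of each new bond at the saddle point? On path 2, do the two new bonds develop evenly? How high is each barrier, and where does each product lie relative to the common starting structure?

Path 2 comes up for inspection now. Its optimised saddle point shows 1.61 Å for C4-C5 and 2.27 Å for C8-N7 at the transition state of path 2. For what follows on the degree of bonding, the bond orders are of Wiberg's kind, in the IAO basis, at B3LYP-D3(BJ)/def2-SVP. By that measure, on average the two forming bonds stand at 59% of their change in bond order at the transition state of path 2. Which of the two has come further? In the calculation, at the transition state of path 2, C4-C5 is further along than C8-N7. The unevenness is expressed by a synchronicity of 0.74 at the transition state of path 2.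

Path 1 has only one new bond to follow. Its saddle point has C5-C8 at 2.21 Å at the transition state of path 1. As to the place of each saddle point along its path, the transition state is central in both paths.

The energies come next, and energies are given in electronic energy at ωB97M-V/def2-TZVP//B3LYP-D3(BJ)/def2-SVP in the gas phase, unless something else is named, and a barrier is counted from the minimum at the reactant end of the path. The two product sides differ in the number of small rings, and the question is what each ring closure returns in energy. The computed result is that the reaction energy in electronic energy between the minima at the two ends of the path at ωB97M-V/def2-TZVP//B3LYP-D3(BJ)/def2-SVP in the gas phase on path 2, 29.0 kcal/mol, is higher than that on path 1, -3.6 kcal/mol.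

The barriers are counted from the same starting minimum, which allows a direct comparison. According to the calculation, going from path 1 to path 2 raises the barrier in electronic energy above the minimum at the reactant end of the path at ωB97M-V/def2-TZVP//B3LYP-D3(BJ)/def2-SVP in the gas phase by 34.8 kcal/mol, from 33.8 kcal/mol to 68.6 kcal/mol. On the verdict, path 1 is favoured over path 2, of the paths computed.

How do the barriers look at the level of the geometries themselves? There, path 2 shows a barrier of 69.6 kcal/mol in electronic energy above the minimum at the reactant end of the path at B3LYP-D3(BJ)/def2-SVP in the gas phase on path 2. Path 1 comes to a barrier of 33.4 kcal/mol in electronic energy above the minimum at the reactant end of the path at B3LYP-D3(BJ)/def2-SVP in the gas phase on path 1.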